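The substrate `O[C@@H](Cn1c([N+]([O-])=O)ncc1)CN1[C@H](C(=O)OC)CC1` is built on a four-membered ring of three carbons and one nitrogen, and a methyl ester group stands on a ring carbon next to that nitrogen. The allyl bromide `C=CCBr` has a bromine on a methylene carbon, and that methylene carbon is joined to a vinyl group. With labels on the reacting atoms, the reaction as drawn is `C([C@H](O)C[N:9]1[C@@H](CC1)C(=O)OC)n1c([N+]([O-])=O)ncc1.[CH2:4](C=C)[Br:8]>>C=C[CH2:4][N@+:9]1(C[C@@H](O)Cn2ccnc2[N+](=O)[O-])CC[C@H]1C(=O)OC.[Br-:8]`. In the substrate, N9 is the ring nitrogen and bears three carbons: two in the ring and the methylene carbon of a side chain that holds a hydroxyl group and, further out, a nitroimidazole ring. In the allyl bromide, C4 bears Br8 and the vinyl group. In the product, N9 bears four carbons and a positive formal charge, and bromide stands apart as an anion. N9-C4 forms and C4-Br8 breaks. The drawing shows a halide displacement at carbon by a tertiary amine.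

How long are these two bonds at the saddle point, and how far has each one changed there? In the reactant the computation returns C4-Br8 at 1.96 Å at the path's start; in the product it has N9-C4 of length 1.52 Å in the path's last minimum. The saddle point shows lengths of 1.96 Å for N9-C4 and 2.57 Å for C4-Br8 at the transition state. In what follows, bond orders (Wiberg) and charges were computed with GFN2-xTB. The same structure carries N9-C4 with a bond order of 0.38 at the saddle point and C4-Br8 with a bond order of 0.42. Which partner gives electrons? The substrate has given up charge at the transition state, and the allyl bromide has taken up charge at the transition state.

How high does the barrier lie? Gas-phase electronic energy is meant, measured from the separate molecules, save where noted. Energies and structures come from OrbMol v2, a neural network potential. For this step the calculation finds a 19.5 kcal/mol barrier. One starting conformer stands behind the barrier. The potential stands in for ωB97M-V with def2-TZVPD.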